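`F[C:6]1=[CH:4][CH2:7][CH:11]=[CH:3][CH2:10]1>>F[c:6]1[cH:4][cH:7][cH:11][cH:3][cH:10]1.[H][H]`

`COc1cccc([C:6]2=[CH:4][CH2:7][CH:11]=[CH:3][CH2:10]2)c1>>COc1cccc(-[c:6]2[cH:4][cH:7][cH:11][cH:3][cH:10]2)c1.[H][H]`

Each of the two reactions drawn here, read from left to right, is a loss of dihydrogen from a cyclohexa-1,4-diene to an arene.

What stays put from one reaction to the other is the working part: the fluoro member and the 3-methoxyphenyl member share the same six-membered carbon ring and the same reacting atoms. Walking round the ring, you meet C6, C4, C7, C11, C3, C10 and then C6 again. The starting ring carries two double bonds, C4-C6 and C3-C11, and two methylene carbons, C7 and C10, which stand opposite each other. Each methylene carbon gives up one hydrogen. The bonds H7-C7 and C10-H10 break, and the H7-H10 bond forms between the two departing hydrogens.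

The one thing changed is the group on C6. In the fluoro member, C6 carries a fluorine atom. In the 3-methoxyphenyl member, C6 carries a benzene ring, with a methoxy group at the meta position of that ring. C6 loses no hydrogen itself, but it is bonded directly to C10, which does. The methoxy group stands out on the attached ring, away from the reacting atoms.

The fluoro member ends as fluorobenzene. The 3-methoxyphenyl member ends as two benzene rings joined by a single bond at C6. Each also gives one molecule of dihydrogen.

No lower barrier is named where the two lie within 1.0 kcal/mol; either member's barrier starts from the reactant at its lowest located minimum; all barriers here come from one level, B3LYP-D3(BJ)/def2-SVP, in the gas phase; both kinds of energy are computed on one set of geometries, optimised at B3LYP-D3(BJ)/def2-SVP, with the harmonic frequencies from there; 298.15 K and 1 atm, ideal gas, are the conditions of the free energies.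

In electronic energy the calculation gives 50.2 kcal/mol for the fluoro member and 46.2 kcal/mol for the 3-methoxyphenyl member; the gap is 4.0 kcal/mol, and the lower barrier is the 3-methoxyphenyl member's.

The barriers in free energy are 46.1 kcal/mol for the fluoro member and 42.3 kcal/mol for the 3-methoxyphenyl member: the two lie 3.8 kcal/mol apart, and the 3-methoxyphenyl member has the lower barrier.

The change from electronic energy to free energy moves the fluoro member's barrier by -4.1 kcal/mol and the 3-methoxyphenyl member's by -3.9 kcal/mol; with its sign, as the 3-methoxyphenyl member's barrier less the fluoro member's, the gap reads -4.0 kcal/mol and then -3.8 kcal/mol: a move of 0.2 kcal/mol.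

Across 107 counted pairs of 71 reactions in this class, the same change of the kind of energy moves a barrier by 4.0 kcal/mol in the median and a pair's gap by 0.2 kcal/mol, sizes without sign; eight of ten gaps move by 0.7 kcal/mol or less; counted over the 45 pairs whose gap is called in electronic energy: the same order in free energy in 43, the other order in none, too close to call in 2; this pair is among those counted.

Should a further pair of this class come up, the gap in free energy is estimated as the gap in electronic energy, plus or minus 0.7 kcal/mol in eight cases of ten; against a gap's 0.2 kcal/mol, a barrier's own median move is 4.0 kcal/mol: twice as much or more; none of these numbers says how accurate the harmonic treatment is.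

This pair's own move of the gap, 0.2 kcal/mol, lies within the 0.7 kcal/mol that covers eight cases of ten; and the order stands: the lower barrier is the 3-methoxyphenyl member's in electronic energy and in free energy.

How often such an estimate holds was counted on some computed cases of the class; for further cases it may hold less often.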